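In `c1n[cH:5][n:8][n:9][cH:1]1.CS[C:2]#[CH:7]>>CS[c:2]1[cH:5]nc[cH:1][cH:7]1.[N:9]#[N:8]`, the ring carbons C1 and C5 each carry one hydrogen and no other group. The six-membered ring on the left holds three nitrogens. N9 sits next to C1, N8 sits next to C5, and N9 and N8 are bonded to each other. The third nitrogen is the other neighbour of C5, and it stays in the ring. On the alkyne, C2 bears the methylthio group through its sulfur, and C7 bears a hydrogen.

Two bonds form, C1-C7 and C5-C2, and two break, C1-N9 and N8-C5. N9 and N8 leave as dinitrogen. What stays is a six-membered ring with one nitrogen, the sulfur group on C2, and C5 between C2 and that nitrogen.

The step drawn here, read from left to right, is a Diels-Alder reaction of a triazine or pyridazine with an alkyne in which dinitrogen leaves in the same kinetic step. From the saddle point the path followed at this level leads down to the aromatic ring and dinitrogen and passes the bicyclic adduct's geometry without stopping at a minimum.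

As a synthetic chemist, I take any barrier from a paper as a barrier at some level. The saddle point and the minima on both sides were optimised at B3LYP-D3(BJ)/def2-SVP, and ωB97M-V/def2-TZVP and ωB97X-D/def2-SVP are single points on those geometries. How high is the barrier to this step? What happens to that figure at each single-point level? And what does each level give for the whole change from left to right?

Here the level is B3LYP-D3(BJ)/def2-SVP in the gas phase, energies are told in electronic energy and a barrier is measured from the separated molecules, save where something else is named.

Take the shifts in turn. With B3LYP-D3(BJ)/def2-SVP as the reference, ωB97M-V/def2-TZVP//B3LYP-D3(BJ)/def2-SVP gives a barrier, counted from the separated molecules, that is 3.6 kcal/mol higher, in electronic energy in the gas phase. For the second single-point level, with B3LYP-D3(BJ)/def2-SVP as the reference, ωB97X-D/def2-SVP//B3LYP-D3(BJ)/def2-SVP gives a barrier, counted from the separated molecules, that is 4.2 kcal/mol higher, in electronic energy in the gas phase.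

Now the barriers themselves, starting from the level of the geometry. The calculation has an 18.5 kcal/mol barrier above the separated molecules, in electronic energy at B3LYP-D3(BJ)/def2-SVP in the gas phase. The first single point comes out at a 22.1 kcal/mol barrier above the separated molecules, in electronic energy at ωB97M-V/def2-TZVP//B3LYP-D3(BJ)/def2-SVP in the gas phase. The second single point gives a 22.7 kcal/mol barrier above the separated molecules, in electronic energy at ωB97X-D/def2-SVP//B3LYP-D3(BJ)/def2-SVP in the gas phase.

That leaves the energy of the whole change, from the triazine and the alkyne to the substituted ring and dinitrogen. Starting again from the level of the geometry, the computed figure is a reaction energy of -100.1 kcal/mol between the separate, relaxed molecules of the two sides, in electronic energy at B3LYP-D3(BJ)/def2-SVP in the gas phase. The first single point comes out at a reaction energy of -101.0 kcal/mol between the separate, relaxed molecules of the two sides, in electronic energy at ωB97M-V/def2-TZVP//B3LYP-D3(BJ)/def2-SVP in the gas phase. The second single point gives a reaction energy of -101.6 kcal/mol between the separate, relaxed molecules of the two sides, in electronic energy at ωB97X-D/def2-SVP//B3LYP-D3(BJ)/def2-SVP in the gas phase.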